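Notes to self on the four-ring closure between `[H]/[N:8]=[CH:5]/O` and `N[CH:4]=[O:7]`. Start with what is attached where. In the imidic acid partner, C5 carries a hydroxyl group and one hydrogen, and it is doubly bonded to N8, which carries one hydrogen. In the amide partner, C4 carries an amino group and one hydrogen, and it is doubly bonded to O7. The product `N[CH:4]1[NH:8][CH:5](O)[O:7]1` is a ring of four atoms: C4, O7, C5 and N8. Two new bonds are needed. C4-N8 forms and O7-C5 forms. Inside the partners, C4-O7 drops to a single bond and C5-N8 drops to a single bond. The reacting atoms also make a ring of four at the transition state.

What would one expect from the drawings alone? The forecaster reasoned that a square union of two double bonds should be electronically unfavourable, so the motion should be polar and uneven. It reasoned that N8 with its lone pair should be the best nucleophile present, and that C4 should be the electrophilic carbon. The forecaster judged O7 a weak nucleophile, and it thought the hydroxyl group should blunt C5 as an electrophile. From this it expected N8 to attack C4, with O7 swinging onto C5 afterwards in a distinct second phase through one saddle. The barrier was expected to be high, because the forecaster thought the amino group should deactivate the carbonyl, that charge separation would go unstabilised in the gas phase, and that the small ring would cost energy. The forecaster held that the geometry would already be heavily distorted at the top, so the transition state should lie past the midpoint.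

Now the path itself. Conventions before any number: energies are given in electronic energy at B3LYP-D3(BJ)/def2-SVP in the gas phase, unless something else is named, and a barrier is counted from the complex of the two partners; bond orders are Wiberg bond orders in the IAO basis.

On the way up, the things to look at are the two gaps that close the ring. The calculation gives this stage as follows: 27% into the stretch of the path in which the bonds change, the electronic energy at B3LYP-D3(BJ)/def2-SVP in the gas phase stands at 56.0 kcal/mol above the complex of the two partners; C4-N8 is 2.13 Å long (bond order 0.15), O7-C5 is 1.91 Å long (0.23).

Where is the top? According to the calculation, the transition state lies at 44% of the stretch of the path in which the bonds change. On that placement, the blind forecast that the transition state would be late does not hold: judged by how far the bond changes have come, the transition state is central.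

How high is it? The calculation gives a barrier of 62.1 kcal/mol in electronic energy above the complex of the two partners at B3LYP-D3(BJ)/def2-SVP in the gas phase. With the second functional on the same geometry it gives a barrier of 58.0 kcal/mol in electronic energy above the complex of the two partners at ωB97M-V/def2-TZVP//B3LYP-D3(BJ)/def2-SVP in the gas phase. On the height, the blind forecast of 40.0 kcal/mol for the barrier in electronic energy above the complex of the two partners at B3LYP-D3(BJ)/def2-SVP in the gas phase came out 22.1 kcal/mol too low.

Past the top, look at the same two contacts again. In the calculation, 73% into the stretch of the path in which the bonds change, the electronic energy at B3LYP-D3(BJ)/def2-SVP in the gas phase stands at 48.9 kcal/mol above the complex of the two partners; C4-N8 is 1.82 Å long (bond order 0.69), O7-C5 is 1.57 Å long (0.76).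

Next, the halfway marks of the two new bonds. By the calculation, C4-N8 reaches half of its change at 53% of the stretch of the path in which the bonds change, and O7-C5 reaches half of its change at 44% of that stretch. On the sequence, the blind forecast that C4-N8 would change before O7-C5 along the path is one that the numbers lean against: they put O7-C5 ahead, though not by enough on every measure for a firm call.

What remains is the shape of the profile, and there the forecast that the path would run in two stages does not hold: the path runs in one stage.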